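Start from the drawing and take nothing else on trust: `O=c1o[cH:9][cH:1][cH:8][cH:6]1.c1coc([C:5]#[CH:4])n1>>O=C1O[C@@H:9]2[CH:1]=[CH:8][C@H:6]1[C:5](c1ncco1)=[CH:4]2`. In the six-membered ring, C9 sits next to the ring oxygen, and C6 sits next to the carbonyl carbon. On the other partner, C5 carries the oxazole ring, while C4 is the terminal carbon and bears only its hydrogen. As drawn, from left to right, this step is a Diels-Alder reaction of a 2-pyrone with an alkyne. Two bonds form, C6-C5 and C9-C4. C8-C1 rises to a double bond, and C6-C8 and C1-C9 each drop to a single bond. C5-C4, drawn triple on the left, is drawn double on the right.

What should a forecaster make of this from the structures alone? The forecaster pictured both bonds forming in one concerted event across one transition state. It reasoned that the lactone would withdraw electrons most strongly from C6, which is probably mistaken: the electron-poor carbons of this diene are C8 and C9. It reasoned that the unsubstituted C4 would reach C9 more easily, so C9-C4 would change before C6-C5. The forecaster thought that the oxazole ring and the carbonyl group would stabilize the character developing on C5 and C6. The forecaster judged the alkyne only weakly polarized, and it concluded that the path would stay in one stage. The barrier should be paid for by disrupting the stabilization of the pyrone ring, and the alkyne would offer no strong activation. The transition state should lie near the middle of the path, with the ring only partly rearranged.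

Now the test, with one convention settled at the outset: energies are given in electronic energy at B3LYP-D3(BJ)/def2-SVP in the gas phase, unless something else is named, and a barrier is counted from the complex of the two partners. By bond order is meant the Wiberg bond order in the IAO basis, by charge the IAO charge.

How long are C6-C5 and C9-C4 on the climb, and what does the energy say there? 25% into the stretch of the path in which the bonds change, the electronic energy at B3LYP-D3(BJ)/def2-SVP in the gas phase stands at 21.1 kcal/mol above the complex of the two partners; C6-C5 is 2.46 Å long (bond order 0.14), C9-C4 is 2.36 Å long (0.17).

Where on that stretch does the transition state lie? The transition state lies at 39% of the stretch of the path in which the bonds change. The blind forecast that the transition state would be central does not hold: judged by how far the bond changes have come at the transition state, 32% on average (under 40% early, over 60% late), the transition state is early; the per cent of the stretch says where it lies on the way, which is another measure.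

How high is the pass at its top? The calculation gives a barrier in electronic energy above the complex of the two partners at ωB97M-V/def2-TZVP//B3LYP-D3(BJ)/def2-SVP in the gas phase that comes to 26.3 kcal/mol. Beside it stands a barrier in electronic energy above the complex of the two partners at B3LYP-D3(BJ)/def2-SVP in the gas phase that comes to 23.7 kcal/mol. The blind forecast of 26.0 kcal/mol for the barrier in electronic energy above the complex of the two partners at B3LYP-D3(BJ)/def2-SVP in the gas phase was 2.3 kcal/mol too high.

The blind forecast that the path would run in one stage holds: the path runs in one stage. As to the sequence of the two forming bonds, the forecast that C9-C4 would change before C6-C5 along the path has the numbers leaning its way: they put C9-C4 ahead, though not by enough on every measure for a firm call.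

What has become of C6-C5 and C9-C4 on the far side of the pass? 98% into the stretch of the path in which the bonds change, the electronic energy at B3LYP-D3(BJ)/def2-SVP in the gas phase stands at 22.8 kcal/mol below the complex of the two partners; C6-C5 is 1.67 Å long (bond order 0.89), C9-C4 is 1.58 Å long (0.96). At 98% of that stretch the path is not yet at its end: the energy there lies 12.6 kcal/mol above the minimum at the product end of the path. The calculation finds a reaction energy of -35.4 kcal/mol in electronic energy between the minima at the two ends of the path at B3LYP-D3(BJ)/def2-SVP in the gas phase.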